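`FC(F)(F)[C:8]1=[C:6](c2ccccn2)[CH2:4][N:7]=[N:3][CH2:9]1`

Both reactions start from a six-membered ring that holds two adjacent nitrogen atoms joined by a double bond, with a carbon-carbon double bond opposite them. Going round the ring, the atoms are C4, N7, N3, C9, C8 and C6, and a trifluoromethyl group sits on C8. In both reactions C4-N7 and C9-N3 break, C4-C6 rises to a double bond, C8-C9 rises to a double bond, N3-N7 rises to a triple bond, and C6-C8 drops to a single bond. N3 and N7 leave as a dinitrogen molecule, and an open-chain diene remains. With atom labels, the 2-pyridyl reaction is `FC(F)(F)[C:8]1=[C:6](c2ccccn2)[CH2:4][N:7]=[N:3][CH2:9]1>>FC(F)(F)[C:8]([C:6](c1ccccn1)=[CH2:4])=[CH2:9].[N:7]#[N:3]`, and the 2-chlorophenyl reaction is `FC(F)(F)[C:8]1=[C:6](c2ccccc2Cl)[CH2:4][N:7]=[N:3][CH2:9]1>>FC(F)(F)[C:8]([C:6](c1ccccc1Cl)=[CH2:4])=[CH2:9].[N:7]#[N:3]`.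

The one change is the group on C6. The 2-pyridyl ring has a nitrogen atom next to its point of attachment, and the 2-chlorophenyl ring has a chlorine atom on the carbon next to its point of attachment. C6 keeps its three neighbours throughout, and its bonds to C4 and C8 change only in order. C6 is bonded directly to C4, which loses its bond to N7, and it is joined through C8 to C9, which loses its bond to N3. The group therefore sits on an atom next to a reacting carbon. What does the exchange do to the barrier? Does it act on the two breaking bonds alike? Where does the step end in each case?

Energies are given in electronic energy at ωB97M-V/def2-TZVP//B3LYP-D3(BJ)/def2-SVP in the gas phase, unless something else is named, and a barrier is counted from the reactant at its lowest located minimum. Going from the 2-chlorophenyl member to the 2-pyridyl member raises the barrier in electronic energy above the reactant at its lowest located minimum at ωB97M-V/def2-TZVP//B3LYP-D3(BJ)/def2-SVP in the gas phase by 1.5 kcal/mol, from 13.3 kcal/mol to 14.8 kcal/mol.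

The transition states come next. The bond orders are of Wiberg's kind, in the IAO basis and the charges are IAO charges, at B3LYP-D3(BJ)/def2-SVP. The group on C6 directs attention to C4-N7, the breaking bond on its own side of the ring, and then to C9-N3, the breaking bond on the side of C8. Bond by bond, C4-N7 at the transition state of the 2-chlorophenyl member, 1.83 Å, and C9-N3, 1.85 Å, are about the same, while C9-N3 at the transition state of the 2-pyridyl member, 1.86 Å, is longer than C4-N7, 1.82 Å. How evenly do the two bonds change in each member? At the transition state of the 2-chlorophenyl member, C9-N3 and C4-N7 are about equally far along, and C9-N3 and C4-N7 are about equally far along at the transition state of the 2-pyridyl member. Set side by side, the two members are about the same in the C4-N7 distance, the C9-N3 distance, the charge on C4, the charge on C9, the charge on N3 and the charge on N7, all at the transition state. As for the place of the saddle point along the path, the transition state is central in both members.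

The step ends in the diene and dinitrogen, and the reaction energy in electronic energy between the separate, relaxed molecules of the two sides at ωB97M-V/def2-TZVP//B3LYP-D3(BJ)/def2-SVP in the gas phase for the 2-chlorophenyl member, -35.2 kcal/mol, and that for the 2-pyridyl member, -35.0 kcal/mol, are about the same. A second pair of barriers comes from the method that supplied the geometries, where the barrier in electronic energy above the reactant at its lowest located minimum at B3LYP-D3(BJ)/def2-SVP in the gas phase for the 2-pyridyl member, 13.0 kcal/mol, is higher than that for the 2-chlorophenyl member, 10.8 kcal/mol.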